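On seeing the structures, the forecaster thought of a cycloaddition between a five-membered cyclic diene and an alkene that carries a nitro group. The drawn reaction is `C[C:7]1=[CH:1][CH:4]=[CH:9]C1.O=[N+]([O-])[CH:2]=[CH2:3]>>C[C@@:7]12C[C@@H:9]([CH:4]=[CH:1]1)[CH2:3][C@H:2]2[N+](=O)[O-]`. Two bonds form, C7-C2 and C9-C3, and the reacting atoms make a ring of six atoms at the endo transition state. Partner A is `C[C:7]1=[CH:1][CH:4]=[CH:9]C1`, which bears C1, C4, C7 and C9, and partner B is `[CH2:3]=[CH:2][N+](=O)[O-]`, which bears C2 and C3. C7 bears a methyl group and C2 bears the nitro group, whereas C9 and C3 carry only hydrogen besides their neighbours in the carbon skeleton.

The forecaster reasoned that the nitro group would make the alkene a strong acceptor of electrons, and that the diene would act as the donor with some help from its methyl group. It reasoned that so polarised a pairing should close its two new bonds unevenly. The forecaster judged that the methylene carbon of the alkene would accept electrons best, and that the unsubstituted terminus of the diene would donate best. From this the forecaster concluded that the bond between these two carbons should be the shorter one at the transition state, and that the bond between the two substituted carbons should stay long. The forecaster argued that the substituents at that second pair would add to the delay. For the energy, the forecaster expected the good electronic match to keep the barrier low for a cycloaddition of this type, and it thought that the substituted end would cost a little of that advantage back. With both new bonds still long, the forecaster pictured a transition state that would keep much of the geometry of the starting molecules.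

Geometry comes first in the calculation. At the end that joins the two substituted carbons, the optimised saddle point has a C7-C2 distance of 2.49 Å at the transition state. The forecast of 2.58 Å for C7-C2 came out 0.09 Å too long, which counts as a hit. At the other end the same structure has a C9-C3 distance of 2.07 Å. On that second length, the forecast of 2.10 Å for C9-C3 came out 0.03 Å too long, which counts as a hit.

How far each bond has come is a matter of bond orders, and a convention is needed for them: by bond order is meant the Wiberg bond order in the IAO basis, by charge the IAO charge, at B3LYP-D3(BJ)/def2-SVP. By this count, C7-C2 has covered 22% of the way to its product bond order at the transition state, while C9-C3 has covered 46% of the way to its product bond order. For the pair as a whole, the two forming bonds have made 34% of their change in bond order on average. The calculation also assigns a synchronicity of 0.66 at the transition state. As to the place of the saddle point along the path, the blind forecast that the transition state would be early holds: this is an early transition state.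

The energy remains. The convention is this: what follows is electronic energy at ωB97M-V/def2-TZVP on geometries from B3LYP-D3(BJ)/def2-SVP in the gas phase wherever nothing else is named, with each barrier counted from the separated molecules. A decomposition is available at the level of the geometries, where the 15.2 kcal/mol of electronic energy to distort partner A, the 9.6 kcal/mol of electronic energy to distort partner B and the electronic interaction energy of -23.2 kcal/mol between them add up to the barrier of 1.6 kcal/mol in electronic energy above the separated molecules at B3LYP-D3(BJ)/def2-SVP in the gas phase. Single points at a further functional on the same geometries yield a barrier of 7.4 kcal/mol in electronic energy above the separated molecules at ωB97X-D/6-311+G(d,p)//B3LYP-D3(BJ)/def2-SVP in the gas phase. The reference treatment of this discussion arrives at a barrier of 8.3 kcal/mol in electronic energy above the separated molecules at ωB97M-V/def2-TZVP//B3LYP-D3(BJ)/def2-SVP in the gas phase. The blind forecast of 13.0 kcal/mol for the barrier in electronic energy above the separated molecules at ωB97M-V/def2-TZVP//B3LYP-D3(BJ)/def2-SVP in the gas phase came out 4.7 kcal/mol too high.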